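What sits on the atoms that react in this open-chain molecule, and what sits next to them? The reaction as drawn is `O=[C:2]=[CH:5]/[CH:3]=[C:4](/c1cc(F)cc(F)c1)[CH:6]=[CH2:9]>>O=[C:2]1[CH2:9][CH:6]=[C:4](c2cc(F)cc(F)c2)[CH:3]=[CH:5]1`.

As drawn, from left to right, this step is a six-electron ring closure of a dienylketene to a cyclohexa-2,4-dienone.

Which atoms meet, and what do they carry? The two atoms are C2 and C9. C2 is the ketene carbon: it carries the oxygen atom and a double bond to C5, and it bears no hydrogen. C9 is the methylene end of a vinyl group and bears two hydrogens. Its neighbour C6 bears one hydrogen and is attached to C4. The aryl group stands on C4, a phenyl ring with a fluorine atom on both meta positions.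

What links the two ends? From C5 the chain runs through C3 to C4, and C5 and C3 bear one hydrogen each. Along the path from C2 to C9, three double bonds alternate with two single bonds.

What is the molecule on the other side? It is a cyclic ketone. Its ring holds six carbon atoms, with the oxygen on one of them as a carbonyl group. In that ring the methylene carbon C9 stands between the carbonyl carbon C2 and C6.

Which bonds differ between the two sides? One bond is new: C2-C9 forms and closes the ring. No bond breaks as drawn. C2-C5 drops to a single bond, C3-C4 drops to a single bond and C6-C9 drops to a single bond. C5-C3 rises to a double bond, and C4-C6 rises to a double bond.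

By reaction energy is meant the difference between the minima at the two ends of the path; electronic energies in the gas phase are used throughout; one set of geometries, optimised at B3LYP-D3(BJ)/def2-SVP, serves both levels.

This step's reaction energy is -27.8 kcal/mol at B3LYP-D3(BJ)/def2-SVP and -25.5 kcal/mol at B3LYP-D3(BJ)/def2-TZVP; the shift is +2.3 kcal/mol.

For this class (67 counted steps), the median shift is +2.7 kcal/mol, with eight of ten between +2.2 kcal/mol and +3.1 kcal/mol; this step, one of those counted, lies inside that span.

Given a further step of the class, the estimate of the reaction energy at B3LYP-D3(BJ)/def2-TZVP is the value at B3LYP-D3(BJ)/def2-SVP plus 2.7 kcal/mol, with a margin of 0.5 kcal/mol, that span's farthest reach from its median; what the margin covers is the shift's spread among the counted steps, not the error of either level.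

Applied to this step, the rule turns -27.8 kcal/mol into -25.1 kcal/mol (plus 2.7 kcal/mol); the calculation at B3LYP-D3(BJ)/def2-TZVP has -25.5 kcal/mol; the difference, 0.4 kcal/mol, is inside the margin.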